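Which bonds change when this bicyclic ether splits in two, and what number goes with the step? Let us take it from the drawing.

Start with the groups at the reacting atoms in the reaction as drawn: `FC(F)(F)[C:2]1=[C:8](C(F)(F)F)[C@@:1]2(c3ccoc3)O[C@@H:3]1[CH:6]=[CH:4]2>>FC(F)(F)[C:2]#[C:8]C(F)(F)F.c1cc(-[c:1]2o[cH:3][cH:6][cH:4]2)co1`. C2 and C8 each carry a trifluoromethyl group. C1 carries a furan ring, attached through a ring carbon that has no bond to that ring's oxygen. C3, C4 and C6 each carry one hydrogen.

As drawn, from left to right, this step is a retro-Diels-Alder loss of an alkyne from a 7-oxanorbornadiene to a furan.

The left side is one molecule, with C1 and C3 as its two bridgeheads. Three bridges join them: the oxygen atom, the pair C8 and C2, and the pair C4 and C6. C8 is bonded to C1 and C2 to C3, while C4 is bonded to C1 and C6 to C3. Each pair is joined by a double bond.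

The right side holds two molecules. One is the alkyne, with a trifluoromethyl group at each end of the C2-C8 triple bond. The other is a bifuran, in which the new five-membered ring is joined by a single bond from C1 to the furan ring that C1 carried on the left.

Two bonds break: C1-C8 and C3-C2. C2-C8 is a double bond on the left and a triple bond on the right. C1-C4 rises to a double bond, C6-C3 rises to a double bond, and C4-C6 drops to a single bond. The right side has no bond between two atoms that were unbonded on the left.

All energies are electronic energies in the gas phase; each reaction energy is taken between the separate, relaxed molecules of the two sides; both levels are run on one set of geometries, from B3LYP-D3(BJ)/def2-SVP. This step's reaction energy is 20.2 kcal/mol at B3LYP-D3(BJ)/def2-SVP and 13.3 kcal/mol at B3LYP-D3(BJ)/def2-TZVP: a shift of -6.9 kcal/mol. Over 242 counted steps of this class, the same change of level shifts the reaction energy by -4.5 kcal/mol in the median, by -6.1 kcal/mol to -3.8 kcal/mol in eight of ten; this step is among those counted and lies under that span. As to a further step of the class, take 4.5 kcal/mol off its reaction energy at B3LYP-D3(BJ)/def2-SVP to estimate the one at B3LYP-D3(BJ)/def2-TZVP, usually to within 1.6 kcal/mol, that span's farthest reach from its median; that margin is on the change of level alone. This step by the rule: 20.2 kcal/mol less 4.5 kcal/mol comes to 15.7 kcal/mol; the value computed at B3LYP-D3(BJ)/def2-TZVP is 13.3 kcal/mol, 2.4 kcal/mol away, outside the margin.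

How often such an estimate holds was counted on some computed cases of the class; for further cases it may hold less often.

On the same geometries the more reliable ωB97M-V/def2-TZVP gives this step a reaction energy of +23.8 kcal/mol.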